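`COc1ccccc1[C:3]1=[C:4](C#N)[C@H:6]2O[C@@H:7]1[CH:9]=[CH:2]2>>COc1ccccc1[C:3]#[C:4]C#N.o1[cH:6][cH:2][cH:9][cH:7]1`

`C[Si](C)(C)O[C:3]1=[C:4](C#N)[C@@H:6]2O[C@H:7]1[CH:9]=[CH:2]2>>C[Si](C)(C)O[C:3]#[C:4]C#N.o1[cH:6][cH:2][cH:9][cH:7]1`

Read from left to right, both reactions drawn here are of one class: each is a retro-Diels-Alder loss of an alkyne from a 7-oxanorbornadiene to a furan.

The 2-methoxyphenyl member and the trimethylsiloxy member share one bicyclic skeleton. An oxygen atom bridges C6 and C7. Two carbon links join these bridgehead atoms: on one side C4 and C3, on the other C2 and C9, each pair held by a double bond. A cyano group stands on C4 in both reactants.

Two bonds break in each reaction, C6-C4 and C7-C3, and no bond forms between atoms that were unconnected: one molecule separates into two. C3-C4 rises to a triple bond, C6-C2 and C9-C7 gain double-bond character, and C2-C9 drops to a single bond. The bridging oxygen keeps both of its bonds and becomes the ring oxygen of furan, the product that C6, C2, C9 and C7 make up in both reactions.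

The one group that is changed stands directly on C3, an atom that loses a bond. In the 2-methoxyphenyl member, C3 is bonded to a carbon of a benzene ring, and the methoxy group stands on the neighbouring ring carbon. In the trimethylsiloxy member, C3 is bonded to an oxygen atom, and that oxygen is bonded to a silicon atom bearing three methyl groups. The second product of each reaction is an alkyne with the cyano group on C4 and the changed group on C3.

The kind of energy and the level stay the same throughout: electronic energy, at B3LYP-D3(BJ)/def2-SVP; for either member a barrier is the height above the reactant at its lowest located minimum; no lower barrier is named where the two lie within 1.0 kcal/mol; one set of geometries, from the gas phase, serves both media.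

For the 2-methoxyphenyl member the barrier in the gas phase is 33.4 kcal/mol, for the trimethylsiloxy member it is 37.0 kcal/mol; the gap is 3.6 kcal/mol, and the lower barrier is the 2-methoxyphenyl member's.

The barriers in a conductor-like polarizable continuum model of toluene are 33.2 kcal/mol for the 2-methoxyphenyl member and 36.1 kcal/mol for the trimethylsiloxy member; the 2-methoxyphenyl member's is the lower by 2.9 kcal/mol.

The 2-methoxyphenyl member's barrier moves by -0.2 kcal/mol from the gas phase to the conductor-like model of toluene, the trimethylsiloxy member's by -0.9 kcal/mol: the gap (the trimethylsiloxy member's barrier less the 2-methoxyphenyl member's) goes from +3.6 kcal/mol to +2.9 kcal/mol and so moves by 0.7 kcal/mol.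

Among 202 counted pairs that 157 reactions of the class form, a barrier's move has a median size of 0.1 kcal/mol, a gap's move one of 0.1 kcal/mol, and eight of ten gaps move by no more than 0.2 kcal/mol; 95 of the pairs have a gap that is called in the gas phase: in the conductor-like model of toluene the order is kept in 93 of these, turned round in none and too close to call in 2; this pair is among those counted.

For a further pair of this class, carry the gap over from the gas phase to the conductor-like model of toluene unchanged and allow 0.2 kcal/mol, which covers eight cases of ten; a single barrier moves no further here than a gap: 0.1 kcal/mol in the median against 0.1 kcal/mol; how true the continuum model is lies outside these numbers.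

This pair's gap moves by 0.7 kcal/mol, beyond the allowance of 0.2 kcal/mol; the pair's order holds: the 2-methoxyphenyl member has the lower barrier in the gas phase and in the conductor-like model of toluene.

How often such an estimate holds was counted on some computed cases of the class; for further cases it may hold less often.

Outside that comparison, on the same geometries, the more reliable ωB97M-V/def2-TZVP gives gas-phase barriers of 40.5 kcal/mol for the 2-methoxyphenyl member and 45.0 kcal/mol for the trimethylsiloxy member.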